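The question starts from the drawing: `O=[N+]([O-])c1cccc([C:8]([CH2:7][CH2:9][CH:5]=[CH2:6])=[CH2:3])c1>>O=[N+]([O-])c1cccc([C:8](=[CH2:7])[CH2:3][CH2:6][CH:5]=[CH2:9])c1`. The forecaster reasoned that the two sides were one and the same compound, and that the transition state should therefore be symmetric in its bonding.

What can be read off the structures with certainty? The six-carbon chain runs C3, C8, C7, C9, C5, C6, and the ring bearing the nitro group sits on C8. C9-C7 breaks. C6-C3 forms. C7-C8 and C5-C9 each rise to a double bond. C6-C5 and C8-C3 each drop to a single bond. The six reacting atoms form a ring at the transition state, and its shape here is the boat.

What would have to be known to estimate the climb? The forecaster argued that the aryl group on C8 would delocalize into the partly formed allyl fragment. It reasoned that the nitro-bearing ring would do this reasonably well, and that the barrier should therefore lie under that of the parent hexadiene. The forecaster expected the boat to suffer from eclipsing and to lie above the chair.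

And how long should the two partial bonds be? The forecaster reasoned that a boat would be slightly looser than a chair, that the aryl group would tighten it a little, and that both bonds should share one length.

Where on the path should the saddle point lie? The forecaster concluded that equal ends and a symmetric transition state should make it central.

Now each of these questions can be put to the calculation.

As drawn, from left to right, this step is a Cope rearrangement.

The molecules on the two sides of this step are the same, though atoms have changed places: the step is degenerate.

What kind of point joins the two ends? The optimised transition state has a single imaginary frequency of 509i cm-1. The path runs in one stage. Which bonds carry that motion? Of the stretching of the two forming and breaking bonds in the imaginary mode, C6-C3 makes up 49%. Of the stretching of the two forming and breaking bonds in the imaginary mode, C9-C7 makes up 51%.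

Any height needs its terms fixed, and here they are these: the setting, unless another is named: electronic energy, ωB97X-D/def2-TZVP//B3LYP-D3(BJ)/def2-SVP, the gas phase, with a barrier measured from the reactant at its lowest located minimum. Between the two ends the calculation places a reaction energy that comes to 0.0 kcal/mol in electronic energy between the reactant and the product, each at its lowest located minimum at ωB97X-D/def2-TZVP//B3LYP-D3(BJ)/def2-SVP in the gas phase. How high, then, is the climb? It comes out as a barrier of 43.9 kcal/mol in electronic energy above the reactant at its lowest located minimum at ωB97X-D/def2-TZVP//B3LYP-D3(BJ)/def2-SVP in the gas phase. The blind forecast of 35.0 kcal/mol for the barrier in electronic energy above the reactant at its lowest located minimum at ωB97X-D/def2-TZVP//B3LYP-D3(BJ)/def2-SVP in the gas phase was 8.9 kcal/mol too low.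

Next, the geometry of the new bond. The calculation shows C6-C3 measuring 1.54 Å at the product end of the path, set against C6-C3 measuring 2.16 Å at the transition state. The forecast of 2.15 Å for C6-C3 was 0.01 Å too short, which counts as a hit.

The bond that breaks needs the same check. Here the optimised structures show C9-C7 measuring 1.55 Å at the reactant end of the path, set against C9-C7 measuring 2.17 Å at the transition state. The forecast of 2.15 Å for C9-C7 was 0.02 Å too short, which counts as a hit.

Lengths give distances, and the question of how far the bonding has come needs a scale of its own: bond orders are Wiberg bond orders in the IAO basis and charges are IAO charges, at B3LYP-D3(BJ)/def2-SVP. What do the four carbons at the two partial bonds carry? C6 has -0.29 e on C6 at the reactant end of the path, set beside -0.26 e on C6 at the transition state. Its partner C3 has -0.30 e on C3 at the reactant end of the path, set beside -0.26 e on C3 at the transition state. On the other bond, C9 has -0.23 e on C9 at the reactant end of the path, set beside -0.27 e on C9 at the transition state. Its partner C7 has -0.24 e on C7 at the reactant end of the path, set beside -0.27 e on C7 at the transition state.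

What of the bonding itself at the saddle point? The two partial bonds carry a C6-C3 bond order of 0.44 and a C9-C7 bond order of 0.43. Around C5 the chain has a C5-C9 bond order of 1.46 and a C6-C5 bond order of 1.45. Around C8 it has a C7-C8 bond order of 1.41 and a C8-C3 bond order of 1.40.

How far does that put each partial bond on its way? C6-C3 stands at 45% of its change in bond order. C9-C7 stands at 56% of its change in bond order. On average the two forming and breaking bonds stand at 51% of their change in bond order, and the calculation assigns a synchronicity of 0.88 at the transition state. As to where the saddle point stands on the path, the blind forecast that the transition state would be central holds: this is a central transition state.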